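`Cl[C:6]([CH:1]=[CH2:4])=[CH2:5].CS[C:9]1=[CH:8]C(=O)C=CC1=O`

The ring where the bonds change has six atoms, C4, C1, C6, C5, C8 and C9, and the step as drawn is `Cl[C:6]([CH:1]=[CH2:4])=[CH2:5].CS[C:9]1=[CH:8]C(=O)C=CC1=O>>CS[C@:9]12C(=O)C=CC(=O)[C@H:8]1[CH2:5][C:6](Cl)=[CH:1][CH2:4]2`. As drawn, from left to right, this step is a Diels-Alder reaction.

Reading the structures: C4 and C5 are the two methylene ends of the diene, with C1 and C6 between them and chlorine on C6. C9 and C8 share a ring double bond in the other molecule, and C9 carries the sulfur group. The new bonds are C4-C9 and C5-C8. C1-C6 rises to a double bond. C4-C1, C6-C5 and C9-C8 each drop to a single bond. The product has a new six-membered ring, with chlorine still on C6. The transition state is endo.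

What I want pinned down here is what "the barrier" means for this one saddle point. How high is it? Counted from where? How far does the number move when only the energy method changes? And where does the step end up?

The numbers need their convention first: unless the sentence names something else, read every energy as electronic energy at ωB97M-V/def2-TZVP on geometries from B3LYP-D3(BJ)/def2-SVP in the gas phase and every barrier as measured from the separated molecules. The saddle point has a barrier that comes to 14.7 kcal/mol above the separated molecules, in electronic energy at ωB97M-V/def2-TZVP//B3LYP-D3(BJ)/def2-SVP in the gas phase.

Now keep the saddle point fixed and move the zero. A second starting point is the complex that the two molecules form, and from there we have a barrier that comes to 18.4 kcal/mol above the complex of the two partners, in electronic energy at ωB97M-V/def2-TZVP//B3LYP-D3(BJ)/def2-SVP in the gas phase. How far apart do the two zeros lie? Counted from the complex of the two partners the barrier in electronic energy at B3LYP-D3(BJ)/def2-SVP in the gas phase is 6.4 kcal/mol higher than counted from the separated molecules. The depth of the complex is no sharp number here: in a double-zeta basis close partners borrow each other's basis functions, and that lowers both the complex and the transition state by a few kcal/mol against the separated molecules.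

Next note to self: same structures from here on, other energy methods. What does each one give? Keeping the structures of the saddle point and of the minima on both sides as B3LYP-D3(BJ)/def2-SVP gave them, the barrier in electronic energy above the separated molecules in the gas phase is 6.8 kcal/mol at B3LYP-D3(BJ)/def2-SVP, 7.0 kcal/mol at B3LYP-D3(BJ)/6-31G(d), 10.8 kcal/mol at M06-2X/6-31G(d) and 14.7 kcal/mol at ωB97M-V/def2-TZVP. Two shifts belong beside those values. With B3LYP-D3(BJ)/def2-SVP as the reference, B3LYP-D3(BJ)/6-31G(d)//B3LYP-D3(BJ)/def2-SVP moves the barrier, counted from the separated molecules, by no more than 0.2 kcal/mol, in electronic energy in the gas phase: the two values count as about the same. With B3LYP-D3(BJ)/def2-SVP as the reference, M06-2X/6-31G(d)//B3LYP-D3(BJ)/def2-SVP gives a barrier, counted from the separated molecules, that is 4.0 kcal/mol higher, in electronic energy in the gas phase.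

Where does the step lead? The step has a reaction energy of -31.5 kcal/mol between the minima at the two ends of the path, in electronic energy at B3LYP-D3(BJ)/def2-SVP in the gas phase. The calculation finds a reaction energy of -36.7 kcal/mol between the minima at the two ends of the path, in electronic energy at ωB97M-V/def2-TZVP//B3LYP-D3(BJ)/def2-SVP in the gas phase.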